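Let us start with what you can read off the drawings. The azide `N#CC[N:4]=[N+:9]=[N-:8]` carries a cyanomethyl group on N4, and N8 is its free terminal nitrogen, with N9 between them. The alkene `[CH2:1]=[CH:6]C(C)(C)C` has a tert-butyl group on C6, while C1 is a plain methylene end. Which bonds are made? N4-C1 forms and N8-C6 forms, so a five-membered ring closes, giving `CC(C)(C)[C@@H:6]1[CH2:1][N:4](CC#N)[N:9]=[N:8]1`. C1-C6 drops to a single bond in the product as drawn, and so does N4-N9. The tert-butyl group ends up on the ring carbon next to N8, and the cyanomethyl group stays on N4, on the other side of the ring.

How high would you put the climb from the drawings alone? The forecaster reasoned that both new bonds are made in one transition state. It reasoned that the cyano group pulls the orbitals of the azide down and should make it a slightly better partner for a simple alkene. The forecaster thought that the two substituents would stay apart from each other, though the tert-butyl group might hamper the approach to C6 a little. It expected a barrier typical of azides adding to unactivated alkenes. For the reaction energy, the forecaster argued that two new sigma bonds would be bought with pi bonding in both partners. It expected a clearly favourable balance.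

Now you need a convention, and it is this: unless something else is named, an energy here is an electronic energy at ωB97M-V/def2-TZVP on geometries from B3LYP-D3(BJ)/def2-SVP in the gas phase, and a barrier is counted from the separated molecules. For the saddle point, with its ring of five reacting atoms, the calculation finds a barrier in electronic energy above the separated molecules at ωB97M-V/def2-TZVP//B3LYP-D3(BJ)/def2-SVP in the gas phase that comes to 18.6 kcal/mol. The blind forecast of 22.0 kcal/mol for the barrier in electronic energy above the separated molecules at ωB97M-V/def2-TZVP//B3LYP-D3(BJ)/def2-SVP in the gas phase lies 3.4 kcal/mol over the calculated value. On the energy of the whole step: the blind forecast of -31.0 kcal/mol for the reaction energy in electronic energy between the separate, relaxed molecules of the two sides at ωB97M-V/def2-TZVP//B3LYP-D3(BJ)/def2-SVP in the gas phase lies 5.3 kcal/mol over the calculated value.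

Is that one number the barrier? It is one of several. Take the kind of energy. With the vibrations at rest included, you get a barrier in electronic energy with zero-point energy above the separated molecules at ωB97M-V/def2-TZVP//B3LYP-D3(BJ)/def2-SVP in the gas phase that comes to 19.7 kcal/mol. The thermal step comes next, with a barrier in enthalpy above the separated molecules at ωB97M-V/def2-TZVP//B3LYP-D3(BJ)/def2-SVP in the gas phase that comes to 19.1 kcal/mol. Then comes the free energy, and here you read a barrier in free energy (harmonic, 1 atm) above the separated molecules at ωB97M-V/def2-TZVP//B3LYP-D3(BJ)/def2-SVP in the gas phase that comes to 32.7 kcal/mol. Treat the soft vibrations differently and you have a barrier in free energy (low modes after Grimme, 1 atm) above the separated molecules at ωB97M-V/def2-TZVP//B3LYP-D3(BJ)/def2-SVP in the gas phase that comes to 33.4 kcal/mol.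

The standard state of a free energy for dissolved species is a fixed concentration of each species, where a gas uses a fixed pressure. Changing it here leads to a barrier in free energy (harmonic, 1 M) above the separated molecules at ωB97M-V/def2-TZVP//B3LYP-D3(BJ)/def2-SVP in the gas phase that comes to 30.8 kcal/mol.

And from where do you count? The two partners can form a complex, and from that zero the same saddle point stands at a barrier in electronic energy above the complex of the two partners at ωB97M-V/def2-TZVP//B3LYP-D3(BJ)/def2-SVP in the gas phase that comes to 22.7 kcal/mol.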